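The bonds to make and to break can be read off the drawing: `[CH2:6]=[N+:9]=[N-:1].COC(=O)[C:8](CO)=[CH2:3]>>COC(=O)[C@@:8]1(CO)[CH2:6][N:9]=[N:1][CH2:3]1`. The left-hand molecule is diazomethane, a chain of three atoms: a carbon end, C6, carrying two hydrogens; a central nitrogen, N9, with a formal positive charge; and a terminal nitrogen, N1, with a formal negative charge. Its partner is a methyl acrylate with a hydroxymethyl group on the inner alkene carbon. That inner carbon is C8, and it carries two groups, the methyl ester group and the hydroxymethyl group, each joined to it through a carbon. The hydroxyl oxygen stands one carbon away from C8, and the ester has its carbonyl oxygen and its methoxy oxygen on the carbon next to C8. The outer alkene carbon, C3, is a methylene end with two hydrogens and no other group. The new bond C6-C8 forms at the substituted alkene carbon, and the new bond N1-C3 forms at the methylene end. C6-N9 drops to a single bond, and C8-C3 drops to a single bond. The new ring has five atoms, with a double bond between its two uncharged nitrogens, and C8 now bears four carbons.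

For this reaction's class there is a card (a summary in numbers, counted over reactions of one class), made from 30 reactions that we computed ourselves; as drawn, each is a 1,3-dipolar cycloaddition of a diazo compound to an alkene; they all pair a diazo compound with 1,1-dicyanoethene, N-allylmaleimide, or a monosubstituted or 1,1-disubstituted alkene; where a reaction has more than one path, the card counts the one that bonds the substituted carbon of the alkene to the carbon end of the dipole. The setting: electronic energy, ωB97M-V/def2-TZVP//B3LYP-D3(BJ)/def2-SVP, the gas phase; a barrier is measured from the separated molecules. The card's median barrier is 14.1 kcal/mol, and eight of ten of its barriers lie between 9.1 kcal/mol and 20.5 kcal/mol. For a member left out, the estimate by the others' median lies 3.9 kcal/mol from its calculated barrier on the mean; it comes within two kcal/mol for 30% of the members. For this reaction, left out of the count, the card says 14.2 kcal/mol. This reaction's calculated barrier is 10.8 kcal/mol. This barrier lies inside the span in which eight of ten of the card's barriers lie. The estimate came out 3.4 kcal/mol too high, a miss about as large as the card's mean error of 3.9 kcal/mol. At the saddle point, C6-C8: between 2.26 Å and 2.42 Å in eight of ten of the card's reactions, 2.33 Å by the card's estimate, 2.26 Å in the calculation; N1-C3: between 1.92 Å and 2.17 Å in eight of ten of the card's reactions, 2.09 Å by the card's estimate, 2.17 Å in the calculation.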